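Which bonds have to be made and which have to be broken in `O=[N+]([O-])c1cccc([C:6]([CH:3]=[CH2:8])=[N+:4]=[N-:7])c1>>O=[N+]([O-])c1cccc([C:6]2=[CH:3][CH2:8][N:7]=[N:4]2)c1`?

As drawn, from left to right, this step is a 1,5-electrocyclisation of a vinyldiazo compound to a 3H-pyrazole.

One bond has to be made: C8-N7, which joins the methylene end of the vinyl group to the terminal nitrogen of the diazo group. No pair of atoms bonded on the left comes apart on the right. On the left stands the open-chain vinyldiazo compound: its diazo group is drawn as C6, N4 and N7 in a row, with a positive formal charge on N4 and a negative one on N7, and its vinyl group is made up of C3 and C8. On the right stands a five-membered ring of three carbons and two adjacent nitrogens, and N4 and N7 carry no formal charge there. C3-C8 drops to a single bond, and C3-C6 rises to a double bond. The bond from the diazo carbon to its inner nitrogen is drawn double on the left and single on the right. The substituent at C6 is a phenyl ring with a nitro group meta to C6; C3 bears one hydrogen and C8 bears two.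

The geometries, the harmonic frequencies and the energies all come from one level, B3LYP-D3(BJ)/def2-SVP in the gas phase; both reaction energies are taken between the reactant and the product, each at its lowest located minimum, the reactant side's energy being taken off the product side's; in this class one molecule becomes another; each species counts as an ideal gas at 1 atm, 298.15 K. This step has an electronic reaction energy of -8.6 kcal/mol; in free energy it stands at -5.5 kcal/mol: a correction of +3.1 kcal/mol. The correction splits into +0.4 kcal/mol from zero-point energy and thermal enthalpy and +2.7 kcal/mol from the entropy term. Over 14,077 computed steps of every class in which one molecule becomes another (up to 26 non-hydrogen atoms), the middle one of the corrections is 0.0 kcal/mol; four in five stay between -1.7 kcal/mol and +2.8 kcal/mol; where no class is known, nothing is added to the electronic reaction energy; keep a margin of 2.8 kcal/mol. Among 97 counted steps of this class the median correction is +1.8 kcal/mol; +1.0 kcal/mol to +2.4 kcal/mol holds four in five; this step lies over that range. On a further step of the class the estimate of the reaction energy in free energy is its electronic reaction energy plus 1.8 kcal/mol, give or take 0.8 kcal/mol, that range's farthest reach from its median; the two margins come from how far the corrections scatter; the error of the level itself is in neither. This step by the coarser rule: -8.6 kcal/mol unchanged, against -5.5 kcal/mol from the calculation, a gap of 3.1 kcal/mol, outside that rule's margin of 2.8 kcal/mol. The class's rule yields -8.6 kcal/mol plus 1.8 kcal/mol, that is -6.8 kcal/mol, and leaves 1.3 kcal/mol to the computed -5.5 kcal/mol: outside the class's margin of 0.8 kcal/mol; the nearer estimate is the class's. B3LYP-D3(BJ)/def2-SVP puts this step's electronic reaction energy too high: on the same geometries ωB97M-V/def2-TZVP gives -15.6 kcal/mol.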